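`[CoH:4]<-1(<-[C-]#[O+])(<-[C-]#[O+])(<-[CH:2](=[CH2:3]1)Cn1ncc2cnc(n2c1=S)C)<-[P:5](C)(C)c1ccccc1`

The organic partner is an allyl group on a ring nitrogen of a fused heterocycle, a six-membered ring sharing an edge with a five-membered ring, which carries a thione and a methyl group; its alkene, C2 and C3, sits side-on on cobalt Co4. Here is the step: `[CoH:4]<-1(<-[C-]#[O+])(<-[C-]#[O+])(<-[CH:2](=[CH2:3]1)Cn1ncc2cnc(n2c1=S)C)<-[P:5](C)(C)c1ccccc1>>[Co:4](<-[C-]#[O+])(<-[C-]#[O+])(<-[P:5](c1ccccc1)(C)C)[C@@H:2](Cn1ncc2cnc(n2c1=S)C)[CH3:3]`. As drawn, the step is an insertion of an alkene into a cobalt-hydrogen bond that gives the branched alkyl. The ligands of Co4 at the start include dimethylphenylphosphine and two carbon monoxide ligands, alongside the hydrogen H4. C3-H4 forms, and Co4-H4 and Co4-C3 pass into an agostic contact. In the end drawing, Co4 holds C2, and C2 carries C3 and the methylene that leads to the heterocycle. A neural network potential named OrbMol v2 gave both geometries and energies; OrbMol v2 approximates ωB97M-V/def2-TZVPD, and a small network trained at that level on similar steps corrected both geometries and energies. The drawing leaves plenty open. How does the alkene lie at the outset? The alkene starts lined up with the bond from Co4 to H4. Where does the phosphine stand on the metal? On Co4, P5 starts beside H4, and at the end it still stands beside H4. Does the hydrogen lose the metal once it reaches carbon? It is not drawn, but at the end H4 and C3 are still held by Co4, an agostic contact. Which spin state does the complex carry? All three points were computed with paired spins, as a singlet. Were other arrangements around cobalt tried? Forms with the ligands rearranged were not computed. Was the rest of the molecule, thione included, put to the test? No other reactive group of the molecule was examined. Now the shape at the three points. How far has the hydrogen travelled at the saddle? Co4-H4 is 1.50 Å in the reactant form, 1.50 Å at the transition state and 1.73 Å in the product form. C3-H4 goes from 1.61 Å at the saddle to 1.17 Å in the product form. The angle Co4-H4-C3 measures 85° in the transition state. Does the metal let go of C3 early? Co4-C3 is 2.11 Å in the transition structure, against 2.05 Å in the reactant form and 2.19 Å in the product form. Co4-C2 is 2.08 Å in the transition structure and 1.95 Å in the product form. What becomes of the alkene's own bond? In the reactant form C2-C3 is 1.40 Å, at the saddle point 1.40 Å, in the product form 1.50 Å. Does the phosphine stay on cobalt along the way? Co4-P5 is 2.16 Å in the reactant form, 2.21 Å at the saddle and 2.24 Å in the product form. What does the step cost, and where does it end? Energies are gas-phase electronic energy, measured from the starting form. The step asks for a climb of 7.2 kcal/mol to the saddle point. The path was followed from a single starting conformer. End minus start comes to -0.5 kcal/mol, and the two count as level. Zero-point energy is missing from the electronic energies, while a hydrogen moves in this step. This is a single step of the cycle, from a complex treated as already formed. The drawing fixed which carbon ends on cobalt, and the calculation did not choose it.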